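How high is the barrier of this step, and what does that word cover? Five atoms form the ring in which the bonds change, and the reaction gives each of them a label: `CS(=O)(=O)[N:5]=[N+:7]=[N-:9].CCC[CH:2]=[CH2:6]>>CCC[C@H:2]1[N:9]=[N:7][N:5](S(C)(=O)=O)[CH2:6]1`. The ring holds N5, N7 and N9 of the azide, and C2 and C6 of the alkene. N5 carries the methylsulfonyl group, C2 carries the propyl chain, and C6 is the methylene end of the alkene. N5-C6 forms and N9-C2 forms. N5-N7 drops to a single bond, and C6-C2 drops to a single bond. As drawn, from left to right, this step is a 1,3-dipolar cycloaddition of an azide to an alkene.

How high does the saddle point stand above the separated molecules? How far does that height move with the kind of energy, with the level and with the medium? For all that comes, one convention needs stating: unless something else is named, barriers are counted from the separated molecules and given in electronic energy, in the gas phase, at ωB97M-V/def2-TZVP//B3LYP-D3(BJ)/def2-SVP. On it, the calculation finds a barrier of 19.2 kcal/mol at ωB97M-V/def2-TZVP//B3LYP-D3(BJ)/def2-SVP in the gas phase, in electronic energy, above the separated molecules.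

The first term to add to the bare electronic energy is the zero-point energy, the vibrational energy that a molecule keeps even in its lowest vibrational state. With that term, the step has a barrier of 20.6 kcal/mol at ωB97M-V/def2-TZVP//B3LYP-D3(BJ)/def2-SVP in the gas phase, in electronic energy with zero-point energy, above the separated molecules. The enthalpy comes next, with a barrier of 19.9 kcal/mol at ωB97M-V/def2-TZVP//B3LYP-D3(BJ)/def2-SVP in the gas phase, in enthalpy, above the separated molecules. Then the free energy gives a barrier of 33.6 kcal/mol at ωB97M-V/def2-TZVP//B3LYP-D3(BJ)/def2-SVP in the gas phase, in free energy (harmonic, 1 atm), above the separated molecules. A separate treatment of the low modes yields a barrier of 34.3 kcal/mol at ωB97M-V/def2-TZVP//B3LYP-D3(BJ)/def2-SVP in the gas phase, in free energy (low modes after Grimme, 1 atm), above the separated molecules. The standard state is the remaining choice. Changing it gives a barrier of 31.7 kcal/mol at ωB97M-V/def2-TZVP//B3LYP-D3(BJ)/def2-SVP in the gas phase, in free energy (harmonic, 1 M), above the separated molecules, and changing both yields a barrier of 32.4 kcal/mol at ωB97M-V/def2-TZVP//B3LYP-D3(BJ)/def2-SVP in the gas phase, in free energy (low modes after Grimme, 1 M), above the separated molecules.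

What happens when the geometries stay and the level of the energy changes? On the geometries optimised at B3LYP-D3(BJ)/def2-SVP, the saddle point's and those of the minima on both sides, the barrier in electronic energy above the separated molecules in the gas phase comes to 12.2 kcal/mol at B3LYP-D3(BJ)/def2-SVP, 11.1 kcal/mol at B3LYP-D3(BJ)/6-31G(d), 17.9 kcal/mol at ωB97X-D/6-311+G(d,p) and 19.2 kcal/mol at ωB97M-V/def2-TZVP. Beside the level of the optimisation stand two shifts. Going from B3LYP-D3(BJ)/def2-SVP to B3LYP-D3(BJ)/6-31G(d)//B3LYP-D3(BJ)/def2-SVP, in electronic energy in the gas phase, lowers the barrier, counted from the separated molecules, by 1.1 kcal/mol. Going from B3LYP-D3(BJ)/def2-SVP to ωB97X-D/6-311+G(d,p)//B3LYP-D3(BJ)/def2-SVP, in electronic energy in the gas phase, raises the barrier, counted from the separated molecules, by 5.7 kcal/mol.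

What does a continuum medium do to the climb? Two solvents enter, each in two models. Going from the gas phase to a conductor-like polarizable continuum model of acetonitrile at B3LYP-D3(BJ)/def2-SVP, in electronic energy, raises the barrier, counted from the separated molecules, by 1.4 kcal/mol. For the same solvent in its other model, going from the gas phase to the SMD (solvation model based on density) continuum model of acetonitrile at B3LYP-D3(BJ)/def2-SVP, in electronic energy, moves the barrier, counted from the separated molecules, by 0.1 kcal/mol: the two values count as about the same. The second solvent has its own pair. Going from the gas phase to a conductor-like polarizable continuum model of toluene at B3LYP-D3(BJ)/def2-SVP, in electronic energy, moves the barrier, counted from the separated molecules, by 0.8 kcal/mol: the two values count as about the same, and going from the gas phase to the SMD (solvation model based on density) continuum model of toluene at B3LYP-D3(BJ)/def2-SVP, in electronic energy, moves the barrier, counted from the separated molecules, by 0.5 kcal/mol: the two values count as about the same.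

Where does the step lead? The step has a -26.3 kcal/mol reaction energy at ωB97M-V/def2-TZVP//B3LYP-D3(BJ)/def2-SVP in the gas phase, in electronic energy, between the minima at the two ends of the path. It also shows a -20.6 kcal/mol reaction energy at B3LYP-D3(BJ)/def2-SVP in the gas phase, in electronic energy, between the minima at the two ends of the path.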